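`C/[CH:8]=[CH:6]/[CH:5]=[CH2:1].COC[C:9](C)=[S:4]`

Start with the ring of six reacting atoms: C1, C5, C6, C8, C9 and S4. Here is the reaction as drawn: `C/[CH:8]=[CH:6]/[CH:5]=[CH2:1].COC[C:9](C)=[S:4]>>COC[C@@:9]1(C)[C@@H:8](C)[CH:6]=[CH:5][CH2:1][S:4]1`. As drawn, from left to right, this step is a hetero-Diels-Alder reaction of a diene with a thiocarbonyl compound. What can you read off the structures? C8-C9 forms and C1-S4 forms, so two new bonds close the ring. C9-S4, C8-C6 and C5-C1 each drop to a single bond, and C6-C5 rises to a double bond. The transition state is endo, with the methoxymethyl group as the reference group. Now for today's question: how high is the barrier at this one saddle point, and how many correct answers are there?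

What follows is electronic energy at ωB97M-V/def2-TZVP on geometries from B3LYP-D3(BJ)/def2-SVP in the gas phase, with each barrier counted from the separated molecules, wherever nothing else is named. Your starting figure is a barrier that comes to 13.6 kcal/mol in electronic energy above the separated molecules at ωB97M-V/def2-TZVP//B3LYP-D3(BJ)/def2-SVP in the gas phase. What comes next on the ladder of energies? With the vibrations brought in, you meet a barrier that comes to 15.6 kcal/mol in electronic energy with zero-point energy above the separated molecules at ωB97M-V/def2-TZVP//B3LYP-D3(BJ)/def2-SVP in the gas phase. The following rung is a barrier that comes to 14.7 kcal/mol in enthalpy above the separated molecules at ωB97M-V/def2-TZVP//B3LYP-D3(BJ)/def2-SVP in the gas phase. Then you reach a barrier that comes to 29.5 kcal/mol in free energy (harmonic, 1 atm) above the separated molecules at ωB97M-V/def2-TZVP//B3LYP-D3(BJ)/def2-SVP in the gas phase. Change the treatment of the low modes and you have a barrier that comes to 29.8 kcal/mol in free energy (low modes after Grimme, 1 atm) above the separated molecules at ωB97M-V/def2-TZVP//B3LYP-D3(BJ)/def2-SVP in the gas phase.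

And the standard state? The standard state of a dissolved species is the fixed reference concentration at which its free energy is quoted. On that footing you find a barrier that comes to 27.6 kcal/mol in free energy (harmonic, 1 M) above the separated molecules at ωB97M-V/def2-TZVP//B3LYP-D3(BJ)/def2-SVP in the gas phase. Its partner with the other treatment of the low modes is a barrier that comes to 27.9 kcal/mol in free energy (low modes after Grimme, 1 M) above the separated molecules at ωB97M-V/def2-TZVP//B3LYP-D3(BJ)/def2-SVP in the gas phase.

From where are you counting? Up to now, every figure started from the separated molecules. The two partners also form a complex, and that minimum gives you a second zero. From it, the calculation arrives at a barrier that comes to 16.1 kcal/mol in electronic energy above the complex of the two partners at ωB97M-V/def2-TZVP//B3LYP-D3(BJ)/def2-SVP in the gas phase. The same zero carries a barrier that comes to 20.8 kcal/mol in free energy (harmonic, 1 M) above the complex of the two partners at ωB97M-V/def2-TZVP//B3LYP-D3(BJ)/def2-SVP in the gas phase. Counted from the complex of the two partners the barrier in electronic energy at B3LYP-D3(BJ)/def2-SVP in the gas phase is 4.4 kcal/mol higher than counted from the separated molecules. The depth of the complex is no sharp number here: in a double-zeta basis close partners borrow each other's basis functions, and that lowers both the complex and the transition state by a few kcal/mol against the separated molecules.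

Where does the step lead? It ends at the product `COC[C@]1(C)SCC=C[C@@H]1C`. The path has a reaction energy that comes to -33.1 kcal/mol in electronic energy between the minima at the two ends of the path at ωB97M-V/def2-TZVP//B3LYP-D3(BJ)/def2-SVP in the gas phase. The step also shows a reaction energy that comes to -28.7 kcal/mol in electronic energy between the minima at the two ends of the path at B3LYP-D3(BJ)/def2-SVP in the gas phase.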